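Bonds first: across `CO/[CH:9]=[CH:3]/[CH2:7][B:4]1OCCO1>>CO[C@@H:9]([CH:3]=[CH2:7])[B:4]1OCCO1`, B4-C9 has to be made and B4-C7 has to be broken. As drawn, from left to right, this step is a 1,3-borotropic shift of an allylboron compound.

The reactant, `CO/[CH:9]=[CH:3]/[CH2:7][B:4]1OCCO1`, is a chain of three carbons with boron at one end and a methoxy group at the other. C7 is a methylene carbon, joined to B4 and to C3. C3 bears one hydrogen and is double-bonded to C9. C9 bears one hydrogen and the oxygen of the methoxy group, and this oxygen on the alkene carbon gives an enol ether. As drawn, the methoxy group and C7 stand trans across the double bond. B4 is the boron of a cyclic boronic ester: it carries two oxygens, and a two-carbon bridge links them, so boron, both oxygens and both bridge carbons form a five-membered ring. This ring stays as it is through the step. Boron has three bonds on each side of the arrow, two to the ring oxygens and one to carbon, and that carbon is what changes: B4 leaves C7 and ends up on C9, the other end of the chain. C7-C3 rises to a double bond, and C3-C9 drops to a single bond. No hydrogen changes place. The product, `[CH2:7]=[CH:3][C@H:9](OC)[B:4]1OCCO1`, has a vinyl group with C7 as its methylene end, and C9 is now a stereocentre, drawn as one enantiomer, bearing hydrogen, the methoxy oxygen, boron and C3.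

Gas phase, electronic energies, barriers from the reactant at its lowest located minimum; the geometries come from B3LYP-D3(BJ)/def2-SVP. This step's barrier is 51.4 kcal/mol at B3LYP/def2-SVP and 49.6 kcal/mol at B3LYP-D3(BJ)/def2-SVP: it moves by -1.8 kcal/mol. Its class, 131 steps computed alike, has a median of -2.2 kcal/mol for that change, with eight of ten from -3.0 kcal/mol to -1.4 kcal/mol: this step lies inside that span. The barrier at B3LYP/def2-SVP with the class's median added came within 0.8 kcal/mol of the barrier at B3LYP-D3(BJ)/def2-SVP in eight of ten or more of these steps: allow for as much on a next step of the class. For this step too the sum came within the allowance: 49.2 kcal/mol, 0.4 kcal/mol from its barrier at B3LYP-D3(BJ)/def2-SVP; taken as it is, the barrier at B3LYP/def2-SVP misses that at B3LYP-D3(BJ)/def2-SVP by 1.8 kcal/mol; this step is itself among the 131 steps counted.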